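Which bonds, by their atom labels, have to be made and broken in `CC[N+:4](=[CH2:1])[O-:3].N#CC[N:2]=[CH2:8]>>CC[N:4]1[CH2:1][N:2](CC#N)[CH2:8][O:3]1`? As drawn, from left to right, this step is a 1,3-dipolar cycloaddition of a nitrone to an imine.

Two bonds form, C1-N2 and O3-C8. None breaks as drawn. C1-N4 drops to a single bond, and N2-C8 drops to a single bond.

Which molecule brings which atoms? The nitrone `[CH2:1]=[N+:4]([O-:3])CC` brings C1, O3 and N4. C1 is its methylene end, doubly bonded to N4. N4 carries the ethyl group and a formal positive charge, and O3, singly bonded to N4, carries a formal negative charge. The imine `[CH2:8]=[N:2]CC#N` brings N2 and C8. C8 is its methylene end, doubly bonded to N2, and N2 carries the cyanomethyl group.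

What shape do the reacting atoms take at the saddle point? C1, N2, C8, O3 and N4 form a ring of five atoms there, and the shape is endo.

What is new in the product `CC[N:4]1[CH2:1][N:2](CC#N)[CH2:8][O:3]1`? A five-membered ring of single bonds stands there, with N2 bearing the cyanomethyl group between C1 and C8. N4 and O3 are neutral in it.

B3LYP-D3(BJ)/def2-SVP for energies, geometries and harmonic frequencies alike, ideal gases at 298.15 K and 1 atm each; in this class two molecules meet at the saddle point, and barriers count from the separated molecules. To reach a free energy of activation the electronic barrier is corrected for zero-point energy, for thermal enthalpy and, through minus the temperature times its change, for entropy. This step's barrier goes from 2.3 kcal/mol in electronic energy to 17.5 kcal/mol in free energy: by +15.2 kcal/mol. +14.0 kcal/mol is the entropy term by itself: where two molecules moved and turned freely, one unit does so at the saddle point, and the rest has become vibration. Over 64 counted steps of the class: a median correction of +15.0 kcal/mol, +14.4 kcal/mol to +15.8 kcal/mol for four in five; this step's correction lies inside that range. With 15.0 kcal/mol added, the electronic barrier met the barrier in free energy within 0.8 kcal/mol in at least four of five counted steps; the same serves for a further step of the class. The rule's answer for this step is 17.3 kcal/mol, the calculated barrier 17.5 kcal/mol; they part by 0.2 kcal/mol: inside the margin.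

How often such an estimate holds was counted on some computed cases of the class; for further cases it may hold less often.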